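The bonds that have to be made and broken in `COC(=O)C[C@H:8](C(C)C)[C:5](=O)[CH:4]=[N+:2]=[N-:9]>>COC(=O)C[C@H:8](C(C)C)[CH:4]=[C:5]=O.[N:2]#[N:9]` are three: C8-C4 forms, while C8-C5 and C4-N2 break. As drawn, from left to right, this step is a Wolff rearrangement. The reactant `COC(=O)C[C@@H:8]([C:5](=O)[CH:4]=[N+:2]=[N-:9])C(C)C` is a diazo ketone. Its reacting chain runs from the terminal nitrogen N9 through N2 to C4, on to the carbonyl carbon C5, and from there to the branched carbon C8. N2 carries the formal positive charge and N9 the formal negative charge. C4 bears one hydrogen and stands between N2 and C5. C5 carries its carbonyl oxygen and has C4 and C8 as its two carbon neighbours. C8 is a stereocentre: it bears one hydrogen, an isopropyl group and a methylene group that leads on to a methyl ester, and its fourth bond goes to C5. The ester group is attached through that methylene, one carbon away from C8.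

Reading across the arrow, N2 and N9 leave as dinitrogen, `[N:2]#[N:9]`. C4-N2 breaks, and N2-N9, drawn as a double bond in the reactant, is a triple bond in the product. C8 moves with its three substituents from C5 to the neighbouring C4: C8-C5 breaks and C8-C4 is the new bond. C5-C4 rises to a double bond. The organic product `COC(=O)C[C@@H:8]([CH:4]=[C:5]=O)C(C)C` is a ketene. In it, C5 is joined by double bonds to its oxygen and to C4, and has no other neighbour. C4 is joined to C5, to C8 and to the hydrogen that it already bore in the reactant. C8 keeps its hydrogen, its isopropyl group and its methylene group, and the bonds of the ester group stand outside the list of changes. One molecule gives two, both drawn without formal charges.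

At B3LYP-D3(BJ)/def2-SVP in the gas phase: electronic energies, counted from the minimum at the reactant end of the path; a bond's progress is the share made of its change in Wiberg bond order between the path's two ends. The barrier comes to 41.9 kcal/mol, the reaction energy to -21.6 kcal/mol. At the saddle point C8-C4 measures 2.25 Å (bond order 0.16), C8-C5 measures 1.60 Å (bond order 0.79) and C4-N2 measures 2.18 Å (bond order 0.22). 39%: so far, on the mean, the three forming and breaking bonds have come at the saddle point; over 90 steps of the class, computed alike, the median is 40%, and the middle eight tenths run from 39% to 41%: this step lies at the lower edge of that span, within a point of its end. Halved at the median of their reaction energies, -23.2 kcal/mol, these steps show a median of 40% at the saddle points of the more downhill half and of 40% in the other half: within a point of each other: in this class the two halves do not part; this step is of the less downhill half. Its class beside two others computed alike, in the order of their median reaction energies; each gives that median and the median of how far the bonds have come at the saddle points: a 1,3-dipolar cycloaddition of an azomethine imine to an alkene, 120 steps: -37.5 kcal/mol, 31%; this step's class, 90 steps: -23.2 kcal/mol, 40%; a cheletropic loss of carbon monoxide from a cyclic ketone to a diene, 333 steps: +28.4 kcal/mol, 58%. A next step of this step's class has one point to allow for around the class's median: eight of ten or more of its steps keep within that. With the geometries unchanged, a better level, ωB97M-V/def2-TZVP, gives this step a barrier of 32.4 kcal/mol and a reaction energy of -32.2 kcal/mol. At ωB97M-V/def2-TZVP the median reaction energy for this step's class would be about -33 kcal/mol in place of -23.2 kcal/mol.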